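In the reaction as drawn, `C[SiH:9](C)[CH2:8][C:7](C(F)F)=[O:5]>>C[SiH:9](C)[O:5][C:7](C(F)F)=[CH2:8]`, silicon Si9 carries two methyl groups and one hydrogen, and the carbonyl carbon C7 carries a difluoromethyl group. The step drawn here, read from left to right, is a 1,3-shift of a silyl group from carbon to oxygen. The left-hand molecule is a ketone: the methylene carbon C8 joins Si9 to C7, and C7 is double-bonded to O5. The right-hand molecule is a silyl enol ether with a terminal methylene at C8, and O5 links Si9 to C7. On the product side the Si9-O5 bond is new, and the Si9-C8 bond is gone. C8-C7, drawn single in the ketone, rises to a double bond, and C7-O5 drops to a single bond. Si9 has three carbon neighbours in the ketone, and two carbon neighbours and O5 in the enol ether. The comparison is of electronic energies in the gas phase; both levels are run on one set of geometries, from B3LYP-D3(BJ)/def2-SVP; by reaction energy is meant the difference between the reactant and the product, each at its lowest located minimum. For this step the calculation gives a reaction energy of -13.9 kcal/mol at M06-2X/def2-TZVP and of -11.0 kcal/mol at ωB97M-V/def2-TZVP; the shift is +2.9 kcal/mol. In this class, with 203 steps counted, the shift has a median of +2.9 kcal/mol, eight of ten from +2.5 kcal/mol to +3.4 kcal/mol; this step, one of those counted, lies inside that span. For a further step in this class, add 2.9 kcal/mol to the value at M06-2X/def2-TZVP, and the result estimates that step's reaction energy at ωB97M-V/def2-TZVP; 0.5 kcal/mol is the margin, as far as that span reaches from the median; that margin is on the change of level alone. On this step -13.9 kcal/mol plus 2.9 kcal/mol gives -11.0 kcal/mol, which is the value computed at ωB97M-V/def2-TZVP to the tenth.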